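Start at the reactant end, where two molecules lie side by side and nothing has yet happened between them. One is `FC(F)(F)[C:8]#[N+:2][O-:1]`, a chain of three atoms, C8, N2 and O1, with a trifluoromethyl group on C8, a formal positive charge on N2 and a formal negative charge on O1. The other is `CC/[CH:3]=[CH:7]/[N+](=O)[O-]`, an alkene whose C3 carries an ethyl group and whose C7 carries a nitro group. The product is `CC[C@H:3]1[C:8](C(F)(F)F)=[N:2][O:1][C@@H:7]1[N+](=O)[O-]`, a ring of five atoms as drawn.

What do the drawings alone tell? Two bonds form: C8-C3 is a new bond between carbons, and O1-C7 is a new bond from oxygen to the carbon that bears the nitro group. The triple bond C8-N2 drops to a double bond. The double bond C3-C7 drops to a single bond. The reacting atoms C8, N2, O1, C7 and C3 make up a five-membered ring at the transition state.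

The drawings leave the rest open. How high is the climb? Where on the path does the top lie? Do the two new bonds close side by side, or does one wait for the other? Each question needs a yardstick, and the yardsticks come in turn.

For any word on how far a bond has come: by bond order is meant the Wiberg bond order in the IAO basis, by charge the IAO charge. For any energy: the level is B3LYP-D3(BJ)/def2-SVP in the gas phase and the energies are given in electronic energy, unless something else is named; a barrier is counted from the complex of the two partners.

Now walk along the path. The thing to look at on the way up is the pair of gaps, carbon to carbon and oxygen to carbon, and what the energy is while they stand open. In the calculation, at 26% of the stretch of the path in which the bonds change the electronic energy at B3LYP-D3(BJ)/def2-SVP in the gas phase is 13.2 kcal/mol above the complex of the two partners, with C8-C3 at 2.20 Å (bond order 0.25), O1-C7 at 2.47 Å (0.15).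

Is that point the top? A sceptic wants the position of the saddle itself, and the computed path supplies it: the transition state lies at 31% of the stretch of the path in which the bonds change. How does that place rank? Judged by how far the bond changes have come, the transition state is early.

Then the height. The climb comes out as a 13.5 kcal/mol barrier in electronic energy above the complex of the two partners at B3LYP-D3(BJ)/def2-SVP in the gas phase. One method alone is one opinion. A second energy on the same geometry stands beside it: a 15.8 kcal/mol barrier in electronic energy above the complex of the two partners at ωB97M-V/def2-TZVP//B3LYP-D3(BJ)/def2-SVP in the gas phase.

Past the saddle, the question becomes what remains to be done on the product side. Look again at the same two contacts, and at where the energy stands relative to the starting complex. On the computed path, at 76% of the stretch of the path in which the bonds change the electronic energy at B3LYP-D3(BJ)/def2-SVP in the gas phase is 12.7 kcal/mol below the complex of the two partners, with C8-C3 at 1.61 Å (bond order 0.90), O1-C7 at 1.90 Å (0.67).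

One question is left: the sequence. Is there a pause on the way, a second act? Along the path the bonds change in one stage. Within that, each new bond has its own midpoint, and these can be named one by one. For the carbon-carbon contact, C8-C3 is half changed at 41% of the stretch of the path in which the bonds change. For the oxygen-carbon contact, O1-C7 is half changed at 59% of that stretch. As for the sequence, along the path O1-C7 lags behind C8-C3.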